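Which bonds have to be made and broken in `CNC(=O)[c:8]1[n:1][n:4][cH:11][n:7][n:3]1.CO[C:2]#[CH:6]>>CNC(=O)[C@:8]12[N:1]=[N:4][C@H:11]([N:7]=[N:3]1)[CH:6]=[C:2]2OC`, and what does each reacting atom bear in the product?

As drawn, from left to right, this step is a Diels-Alder reaction of an azine with an alkyne.

C8-C2 and C11-C6 form, and no atom is cut away from the atoms it is joined to in the reactants. The azine is a tetrazine, a six-membered ring of four nitrogens and two carbons, with N1 and N4 linking C8 to C11 along one side and N3 and N7 along the other. C8 carries a methylamide group through its carbonyl carbon, and C11 carries a hydrogen. The alkyne is methoxyacetylene: C2-C6 is the triple bond, with the methoxy group on C2 and a hydrogen on C6. In the ring, C8-N1, C8-N3, N4-C11 and N7-C11 drop to single bonds, while N1-N4 and N3-N7 rise to double bonds. C2-C6 drops to a double bond. The product is bicyclic: three bridges of two atoms each, N1-N4, N3-N7 and C2-C6, join C8 to C11. C8 now bears the methylamide group, N1, N3 and C2; C11 bears a hydrogen, N4, N7 and C6.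

Both barriers count from the separated molecules, at B3LYP-D3(BJ)/def2-SVP in the gas phase, with geometries and harmonic frequencies of that level; in this class two molecules meet at the saddle point. The zero-point energy is the vibrational energy left at absolute zero; the saddle point's share less the starting point's is added to the electronic barrier. The correction of +1.2 kcal/mol carries this step's electronic barrier, 4.6 kcal/mol, to the barrier with zero-point energy, 5.8 kcal/mol. The corrections of 182 counted steps of the class have a median of +1.1 kcal/mol; four fifths lie from +0.8 kcal/mol to +1.5 kcal/mol; the step told here lies inside that range. The class's lesson for a further step: electronic barrier plus 1.1 kcal/mol for the barrier with zero-point energy; a margin of 0.4 kcal/mol covered at least four in five counted steps. Here: 4.6 kcal/mol plus 1.1 kcal/mol makes 5.7 kcal/mol, against 5.8 kcal/mol computed: 0.1 kcal/mol apart, inside the margin. B3LYP-D3(BJ)/def2-SVP puts this step's electronic barrier too low: on the same geometries ωB97M-V/def2-TZVP gives 11.7 kcal/mol.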